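Look first at which groups sit on or next to the reacting atoms in this step: `CO[B:8](OC)[CH2:5][C:1](c1ccccc1Cl)=[O:2]>>CO[B:8](OC)[O:2][C:1](c1ccccc1Cl)=[CH2:5]`. The step drawn here, read from left to right, is a 1,3-shift of boron from carbon to oxygen in an alpha-boryl ketone. What do you find on the left, in `CO[B:8]([CH2:5][C:1](=[O:2])c1ccccc1Cl)OC`? A ketone. Its carbonyl carbon C1 carries the oxygen O2, an aryl ring and the methylene carbon C5. The aryl ring bears a chlorine on the ring carbon next to the one bonded to C1, the ortho position. And what sits on C5? Two hydrogens and the boron B8. That boron has three neighbours: C5 and the oxygens of two methoxy groups. You will notice that C5, the carbon next to the carbonyl group, holds the boron, and that O2 is two bonds from C5 and three from B8. Which bonds change, then? Four, all among the atoms B8, C5, C1 and O2. B8-O2 forms, a new bond from the boron to the carbonyl oxygen. B8-C5 breaks. C5-C1 rises to a double bond. C1-O2 drops to a single bond. Which groups take no part? The two methoxy groups stay on B8, the aryl ring with its chlorine stays on C1, and the two hydrogens stay on C5. Now read the right side, `[CH2:5]=[C:1]([O:2][B:8](OC)OC)c1ccccc1Cl`. What is new there? O2 now bears B8 and C1, with a single bond to each. B8 now bears three oxygens. C5 now bears its two hydrogens and a double bond to C1, a methylene end. On geometries from B3LYP-D3(BJ)/def2-SVP throughout: electronic energies in the gas phase, with barriers from the reactant at its lowest located minimum. The barrier of this step: 24.0 kcal/mol at M06-2X/def2-TZVP; 25.3 kcal/mol at ωB97M-V/def2-TZVP; the move, +1.3 kcal/mol. Among the 41 steps of its class computed alike the median move is +0.5 kcal/mol; between +0.1 kcal/mol and +1.0 kcal/mol lie eight of ten: this step lies over the upper end of that span. Between M06-2X/def2-TZVP and ωB97M-V/def2-TZVP the class's median move is small, +0.5 kcal/mol: on a next step of this class computed alike it is the allowance that counts: 0.5 kcal/mol around the barrier at M06-2X/def2-TZVP with the median added, as in eight of ten or more of these steps. For this step the sum is 24.5 kcal/mol and the barrier at ωB97M-V/def2-TZVP 25.3 kcal/mol: 0.8 kcal/mol apart, outside the allowance; taken as it is, the barrier at M06-2X/def2-TZVP misses that at ωB97M-V/def2-TZVP by 1.3 kcal/mol; this step is one of the 41 steps counted.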